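Look at the drawing before any number. In the diene `F[C:7]([CH:1]=[CH2:5])=[CH2:2]`, fluorine sits on C7, one of the two inner carbons. C7 is bonded to the end carbon C2, and its inner neighbour C1, which carries a hydrogen, is bonded to the other end carbon, C5. C2 stands next to the fluorine-bearing carbon; C5 is separated from it by C1. The aldehyde `Brc1ccc(C[CH:4]=[O:3])cc1` has its carbonyl carbon at C4. C4 carries a hydrogen and a methylene group, and that methylene leads to a benzene ring with bromine opposite the point of attachment. O3, the other end of the carbonyl, carries nothing else.

Two bonds form, each joining an end of the diene to an end of the carbonyl, and the ends can pair in two ways. On the para paths C5-C4 forms and C2-O3 forms, as drawn in `F[C:7]([CH:1]=[CH2:5])=[CH2:2].Brc1ccc(C[CH:4]=[O:3])cc1>>F[C:7]1=[CH:1][CH2:5][C@H:4](Cc2ccc(Br)cc2)[O:3][CH2:2]1`. On the meta paths C2-C4 forms and C5-O3 forms, as drawn in `F[C:7]([CH:1]=[CH2:5])=[CH2:2].Brc1ccc(C[CH:4]=[O:3])cc1>>F[C:7]1=[CH:1][CH2:5][O:3][C@H:4](Cc2ccc(Br)cc2)[CH2:2]1`. In either pairing C4-O3 drops to a single bond, C7-C2 and C5-C1 drop to single bonds, and C1-C7 rises to a double bond, leaving a ring of six atoms with fluorine still on C7. Each pairing then divides by name into exo and endo, and the two products of a pairing are drawn as mirror images: `FC1=CC[C@H](Cc2ccc(Br)cc2)OC1` on the exo para path and `FC1=CC[C@@H](Cc2ccc(Br)cc2)OC1` on the endo para path, `FC1=CCO[C@H](Cc2ccc(Br)cc2)C1` on the endo meta path and `FC1=CCO[C@@H](Cc2ccc(Br)cc2)C1` on the exo meta path. The handedness drawn at C4 is arbitrary, since each path gives both enantiomers.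

That makes four paths from one pair of starting molecules. Does the pairing of the ends matter for the barrier, and does exo against endo matter? How far have the two new bonds come at each transition state, and does one run ahead of the other? And do the products differ in energy as well?

At each transition state the reacting atoms form a ring of six atoms. The place to start is how far the bonds have come. Bond orders are Wiberg bond orders in the IAO basis, at B3LYP-D3(BJ)/def2-SVP.

Take the exo para path. C5-C4 has made 49% of its change in bond order at the transition state of the exo para path, and C2-O3 has made 37% of its change in bond order. This saddle point has a synchronicity of 0.86 at the transition state of the exo para path.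

Which of the two new bonds has come further on the endo meta path? At the transition state of the endo meta path, C2-C4 is further along than C5-O3. Bond by bond, C2-C4 has made 52% of its change in bond order at the transition state of the endo meta path, and C5-O3 has made 33% of its change in bond order. This saddle point has a synchronicity of 0.78 at the transition state of the endo meta path.

The endo para path brings back the para pairing. C5-C4 has made 50% of its change in bond order at the transition state of the endo para path, and C2-O3 has made 36% of its change in bond order. Its saddle point has a synchronicity of 0.83 at the transition state of the endo para path.

Now the exo meta path, with the meta pairing again. At the transition state of the exo meta path, C5-O3 is less advanced than C2-C4. Bond by bond, C2-C4 has made 50% of its change in bond order at the transition state of the exo meta path, and C5-O3 has made 34% of its change in bond order. Its saddle point has a synchronicity of 0.81 at the transition state of the exo meta path.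

As for where each saddle point lies along its path, the transition state is central in all four paths.

Now the barriers. Here the level is ωB97M-V/def2-TZVP//B3LYP-D3(BJ)/def2-SVP in the gas phase, energies are told in electronic energy and a barrier is measured from the separated molecules, save where something else is named. In the calculation, in rising order of the barrier in electronic energy above the separated molecules at ωB97M-V/def2-TZVP//B3LYP-D3(BJ)/def2-SVP in the gas phase: the endo meta path, 22.6 kcal/mol, and the exo meta path, 22.8 kcal/mol, about the same; the endo para path, 27.3 kcal/mol, and the exo para path, 27.8 kcal/mol, about the same.

Within the meta pairing, the barrier in electronic energy above the separated molecules at ωB97M-V/def2-TZVP//B3LYP-D3(BJ)/def2-SVP in the gas phase of the endo meta path and that of the exo meta path lie 0.2 kcal/mol apart, which counts as about the same. The endo meta path and the exo meta path lie too close to name a winner.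

Next, set each para path beside the endo meta path. The barrier in electronic energy above the separated molecules at ωB97M-V/def2-TZVP//B3LYP-D3(BJ)/def2-SVP in the gas phase of the exo para path lies 5.2 kcal/mol above that of the endo meta path. The barrier in electronic energy above the separated molecules at ωB97M-V/def2-TZVP//B3LYP-D3(BJ)/def2-SVP in the gas phase of the endo para path lies 4.7 kcal/mol above that of the endo meta path. The calculation finds a range of 5.2 kcal/mol between the lowest and the highest value of the barrier in electronic energy above the separated molecules at ωB97M-V/def2-TZVP//B3LYP-D3(BJ)/def2-SVP in the gas phase in the series.

A second set of barriers belongs to these saddle points. The calculation also has a barrier of 21.6 kcal/mol in electronic energy above the separated molecules at B3LYP-D3(BJ)/def2-SVP in the gas phase on the exo para path, beside a barrier of 16.0 kcal/mol in electronic energy above the separated molecules at B3LYP-D3(BJ)/def2-SVP in the gas phase on the endo meta path. With these stand a barrier of 19.7 kcal/mol in electronic energy above the separated molecules at B3LYP-D3(BJ)/def2-SVP in the gas phase on the endo para path and a barrier of 17.2 kcal/mol in electronic energy above the separated molecules at B3LYP-D3(BJ)/def2-SVP in the gas phase on the exo meta path.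

Now the products. In the computed energies of the four, in rising order of the reaction energy in electronic energy between the separate, relaxed molecules of the two sides at ωB97M-V/def2-TZVP//B3LYP-D3(BJ)/def2-SVP in the gas phase: the endo meta path, -29.1 kcal/mol, and the exo meta path, -28.9 kcal/mol, about the same; the exo para path, -27.7 kcal/mol, and the endo para path, -27.4 kcal/mol, about the same. The small gap between the mirror-image products of each pairing can only come from the conformers computed.

Does the reaction energy go along with the barrier here?

Among the four paths, in every pair that differs in both, the lower barrier in electronic energy above the separated molecules at ωB97M-V/def2-TZVP//B3LYP-D3(BJ)/def2-SVP in the gas phase goes with the lower reaction energy between the separate, relaxed molecules of the two sides.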